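`C=C(C)[CH:2]([OH:4])[O:5][CH:8](C)C`

Start with the bonds you have to make and break, C8-O4 on the one side, C8-O5 and O4-C2 on the other, in this reaction: `C=C(C)[CH:2]([OH:4])[O:5][CH:8](C)C>>C=C(C)[CH:2]=[O:5].C[CH:8](C)[OH:4]`. A carbon-oxygen bond forms, two carbon-oxygen bonds break and a carbon-oxygen single bond becomes a double bond: this step and the other members of its class, steps that start from one molecule, taken from two public data sets and computed anew, share this pattern of bonds. In the steps of one class the same bonds change and the same ones share an atom; the members have at most 10 non-hydrogen atoms. What do you start from? The reactant is a single open-chain molecule, a hemiacetal. Its carbon C2 carries one hydrogen, the hydroxyl oxygen O4, the ether oxygen O5 and an isopropenyl group, whose alkene end is a methylene. O5 links C2 to C8, and C8 is the carbon of an isopropyl group, bearing one hydrogen and two methyl groups. And O4? It bears one hydrogen and is bonded to C2 alone. What has to change at these four atoms? C8-O5 and O4-C2 break, C8-O4 forms, and C2-O5 rises to a double bond. Where are the reacting atoms at the saddle point? You find C2, O4, C8 and O5 in a ring of four atoms there. What do you get out? Two molecules: an aldehyde, methacrolein, with its carbonyl group at C2 and O5, and an alcohol, isopropanol, whose O4 now bears C8 and its hydrogen. The two barriers are taken from the minimum at the reactant end of the path; one level serves throughout, B3LYP-D3(BJ)/def2-SVP in the gas phase, for geometries and harmonic frequencies too; in this class one molecule passes through the saddle point. Vibrations keep half a quantum each even at absolute zero: the zero-point energy; its change on the way to the saddle point goes into the barrier. This step's barrier: 71.6 kcal/mol in electronic energy, 68.9 kcal/mol with zero-point energy; the correction is -2.7 kcal/mol. 110 steps of the class are counted: their median correction is -2.7 kcal/mol, and four of five run from -3.4 kcal/mol to -1.6 kcal/mol; this step's correction lies inside that range. The rule to carry over: electronic barrier less 2.7 kcal/mol gives the barrier with zero-point energy, within 1.1 kcal/mol for at least four in five counted steps. For this step the median correction gives 68.9 kcal/mol, the computed barrier 68.9 kcal/mol: a gap of 0.0 kcal/mol, inside the margin.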